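Look at the reacting atoms in `[CH2:5]=[NH+:4][CH2-:1].COC(=O)O[CH:3]=[CH2:9]>>COC(=O)O[C@H:3]1[CH2:1][NH:4][CH2:5][CH2:9]1` and ask what sits on them. You find hydrogens on each of them, and one substituent, the methoxycarbonyloxy group, attached through its oxygen to C3.

As drawn, from left to right, this step is a 1,3-dipolar cycloaddition of an azomethine ylide to an alkene.

What are the two molecules on the left? One is the ylide, a chain of three atoms. C5 is a methylene end joined by a double bond to N4, N4 carries one hydrogen and the positive charge, and C1 is a methylene end with the negative charge. The other is the alkene, with a double bond between C3 and C9. C9 is a methylene end, and C3 carries one hydrogen and the oxygen of the group.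

And the right side? You have one neutral molecule, a saturated ring of five atoms: C3, C1, N4, C5 and C9. That makes four carbons and one nitrogen, and N4 is now an uncharged ring nitrogen with one hydrogen. C3 bears the group and is a drawn stereocentre.

Which bonds are new? Two bonds form: C5-C9 forms, and C1-C3 forms. What is gone? Two double bonds: C5-N4 drops to a single bond, and C9-C3 drops to a single bond.

All energies are electronic energies in the gas phase; each reaction energy is taken between the separate, relaxed molecules of the two sides; the two levels differ in how the energy is computed, not in the structures: the geometries are those of B3LYP-D3(BJ)/def2-SVP.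

The reaction energy of this step is -68.2 kcal/mol at B3LYP-D3(BJ)/def2-SVP, -61.9 kcal/mol at B3LYP-D3(BJ)/def2-TZVP: a shift of +6.3 kcal/mol.

In this class, with 449 steps counted, the median shift is +6.7 kcal/mol and eight of ten fall between +5.9 kcal/mol and +8.0 kcal/mol; this step is among those counted and lies inside that span.

On a further step of the class, the estimate of the reaction energy at B3LYP-D3(BJ)/def2-TZVP is the value at B3LYP-D3(BJ)/def2-SVP plus 6.7 kcal/mol, give or take 1.3 kcal/mol, that span's farthest reach from its median; the margin is on the shift between the two levels alone, not on how accurate either level is.

For this step the rule yields -68.2 kcal/mol plus 6.7 kcal/mol, that is -61.5 kcal/mol; the value computed at B3LYP-D3(BJ)/def2-TZVP is -61.9 kcal/mol, 0.4 kcal/mol away, inside the margin. B3LYP-D3(BJ)/def2-TZVP puts this step's reaction energy too high: on the same geometries ωB97M-V/def2-TZVP gives -74.3 kcal/mol.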